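`CS[C:6](=[S:5])[O:2][C@H:4](C#N)[CH2:9]C(F)(F)F`

Let us start at the board with what hangs on the reacting atoms. C4 bears the cyano group and O2, and its neighbour C9 bears the trifluoromethyl group and H9. O2 links C4 to C6, and C6 carries the methylthio group and the doubly bonded sulfur S5. The step as drawn is `CS[C:6](=[S:5])[O:2][C@H:4](C#N)[CH2:9]C(F)(F)F>>CS[C:6]([SH:5])=[O:2].N#C/[CH:4]=[CH:9]\C(F)(F)F`. As drawn, from left to right, this step is a Chugaev elimination.

Reading the drawing, H9-S5 forms while H9-C9 and C4-O2 break. On the right, C4-C9 rises to a double bond, O2-C6 rises to a double bond and C6-S5 drops to a single bond. The reacting atoms form a ring of six atoms at the transition state.

What would we have said from these structures alone? The forecaster pictured S5 reaching over for H9, and it expected a path of one stage with a single transition state and no intermediate. The forecaster reasoned that the trifluoromethyl group on C9 would make H9 markedly more acidic. It reasoned that H9 should be willing to leave C9 before S5 had taken it up, so H9-C9 should change before H9-S5. The forecaster reasoned that a hydrogen passing between two atoms of unlike character would push the barrier up. It expected the acidic H9 to ease that somewhat, and it expected the cis cyano and trifluoromethyl groups of the alkene to cost a little. The forecaster judged the reaction to be uphill overall, and it expected a central transition state with all the bonds changing at the saddle.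

One convention for the board: here the level is B3LYP-D3(BJ)/def2-SVP in the gas phase, energies are told in electronic energy and a barrier is measured from the minimum at the reactant end of the path, save where something else is named. And for the bonds, the charges are IAO charges and the bond orders are of Wiberg's kind, in the IAO basis.

Where does the transition state lie? 55% of the stretch of the path in which the bonds change lies before the transition state. At that saddle point we look at H9 between S5 and C9, and at C4-O2: at 55% of the stretch of the path in which the bonds change, the electronic energy at B3LYP-D3(BJ)/def2-SVP in the gas phase is 37.9 kcal/mol above the minimum at the reactant end of the path, with H9-S5 at 1.78 Å (bond order 0.33), H9-C9 at 1.24 Å (0.58), C4-O2 at 2.02 Å (0.35). Comparing the two bonds that break, at the transition state, C4-O2 is further along than H9-C9.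

How high is the saddle point? With the energies taken again on the same geometry, the calculation comes to a 45.5 kcal/mol barrier at ωB97M-V/def2-TZVP//B3LYP-D3(BJ)/def2-SVP in the gas phase, in electronic energy, above the minimum at the reactant end of the path. The path itself has a 37.9 kcal/mol barrier at B3LYP-D3(BJ)/def2-SVP in the gas phase, in electronic energy, above the minimum at the reactant end of the path. The blind forecast of 37.0 kcal/mol for the barrier in electronic energy above the minimum at the reactant end of the path at B3LYP-D3(BJ)/def2-SVP in the gas phase lies 0.9 kcal/mol under the calculated value and counts as a hit. As for where the saddle point sits, the blind forecast that the transition state would be central holds: early or late is judged here by the bond orders: on average the three forming and breaking bonds have come 44% of their way at the transition state (early under 40%, late over 60%), which makes it central; the place on the way, in per cent of the stretch, is a second measure.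

Which moves first at H9, the bond to C9 or the bond to S5? The blind forecast that H9-C9 would change before H9-S5 along the path stays open: the calculation does not settle it. Along that stretch, H9-C9 is half changed at 61% of the stretch of the path in which the bonds change, and H9-S5 is half changed at 62% of that stretch. The blind forecast that the path would run in one stage holds: the path has a single stage.

Now we look at H9 and at O2 once again: at 98% of the stretch of the path in which the bonds change, the electronic energy at B3LYP-D3(BJ)/def2-SVP in the gas phase is 19.6 kcal/mol above the minimum at the reactant end of the path, with H9-S5 at 1.35 Å (bond order 0.92), H9-C9 at 1.97 Å (0.05), C4-O2 at 2.29 Å (0.05). The point at 98% of that stretch is not the path's end: its energy stands 14.1 kcal/mol above the minimum at the product end of the path. Overall we have a reaction energy of 5.5 kcal/mol at B3LYP-D3(BJ)/def2-SVP in the gas phase, in electronic energy, between the minima at the two ends of the path.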